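On the left of `CC(=O)Oc1cccc([C:8]#[N+:6][S-:9])c1.Cl[C:2]#[CH:7]>>CC(=O)Oc1cccc(-[c:8]2[n:6][s:9][c:2](Cl)[cH:7]2)c1`, C8 carries a benzene ring, and that ring bears an ester group meta to C8. C8 is triple-bonded to N6, which has a formal positive charge, and N6 is bonded to S9, which has a formal negative charge. In the partner, chlorine sits on C2 and hydrogen on C7, and these two carbons share a triple bond. The drawn product holds the new bonds C8-C7 and S9-C2. The product carries a five-membered ring with sulfur next to nitrogen.

As drawn, from left to right, this step is a 1,3-dipolar cycloaddition of a nitrile sulfide to an alkyne.

The forecaster reasoned that a nitrile sulfide should be a fragile dipole and highly reactive toward unsaturated partners. It thought that the chlorine should lower the empty orbital of the alkyne toward the high filled orbital of the dipole. The forecaster judged that the aryl ring and the distant ester should change the barrier little. The forecaster concluded that the barrier should lie below that of unactivated alkenes. For the reaction energy, the forecaster reasoned that two pi bonds should be traded for two sigma bonds. It expected the new ring to be aromatic and the starting dipole to be a high-energy species. The forecaster concluded that all of this should make the step release energy.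

For everything that comes next, the level is ωB97M-V/def2-TZVP//B3LYP-D3(BJ)/def2-SVP in the gas phase and the energies are given in electronic energy, unless something else is named; a barrier is counted from the separated molecules. The calculation gives a barrier in electronic energy above the separated molecules at ωB97M-V/def2-TZVP//B3LYP-D3(BJ)/def2-SVP in the gas phase that comes to 11.4 kcal/mol. The blind forecast of 12.0 kcal/mol for the barrier in electronic energy above the separated molecules at ωB97M-V/def2-TZVP//B3LYP-D3(BJ)/def2-SVP in the gas phase was 0.6 kcal/mol too high, which counts as a hit.

The separated molecules are one starting point of the count. The two partners also form a complex at the reactant end of the path, and the same saddle point has a barrier in electronic energy above the complex of the two partners at ωB97M-V/def2-TZVP//B3LYP-D3(BJ)/def2-SVP in the gas phase that comes to 17.6 kcal/mol. The gap between the two starting points can also be stated directly. Counted from the complex of the two partners the barrier in electronic energy at B3LYP-D3(BJ)/def2-SVP in the gas phase is 8.3 kcal/mol higher than counted from the separated molecules. One caution: in a basis of this size each partner borrows the other's basis functions once the two are close, which lowers the complex and the transition state by a few kcal/mol against the separated molecules (basis-set superposition).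

The next question concerns the method, with the structures held fixed. Keeping the structures of the saddle point and of the minima on both sides as B3LYP-D3(BJ)/def2-SVP gave them, the barrier in electronic energy above the separated molecules in the gas phase is 7.5 kcal/mol at B3LYP-D3(BJ)/def2-SVP, 7.2 kcal/mol at B3LYP-D3(BJ)/6-31G(d), 13.3 kcal/mol at M06-2X/def2-TZVP, 9.0 kcal/mol at PBE0-D3(BJ)/def2-TZVP and 11.4 kcal/mol at ωB97M-V/def2-TZVP. Measured from the method of the geometries, going from B3LYP-D3(BJ)/def2-SVP to B3LYP-D3(BJ)/6-31G(d)//B3LYP-D3(BJ)/def2-SVP, in electronic energy in the gas phase, moves the barrier, counted from the separated molecules, by 0.2 kcal/mol, which counts as about the same. In a second comparison, going from B3LYP-D3(BJ)/def2-SVP to M06-2X/def2-TZVP//B3LYP-D3(BJ)/def2-SVP, in electronic energy in the gas phase, raises the barrier, counted from the separated molecules, by 5.8 kcal/mol. In a third, going from B3LYP-D3(BJ)/def2-SVP to PBE0-D3(BJ)/def2-TZVP//B3LYP-D3(BJ)/def2-SVP, in electronic energy in the gas phase, raises the barrier, counted from the separated molecules, by 1.5 kcal/mol.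

The continuum media enter last. Going from the gas phase to a conductor-like polarizable continuum model of toluene at B3LYP-D3(BJ)/def2-SVP, in electronic energy, raises the barrier, counted from the separated molecules, by 1.3 kcal/mol. With the second model of that solvent, going from the gas phase to the SMD (solvation model based on density) continuum model of toluene at B3LYP-D3(BJ)/def2-SVP, in electronic energy, raises the barrier, counted from the separated molecules, by 1.5 kcal/mol. For the other solvent, going from the gas phase to a conductor-like polarizable continuum model of acetonitrile at B3LYP-D3(BJ)/def2-SVP, in electronic energy, raises the barrier, counted from the separated molecules, by 2.3 kcal/mol. Its second model gives this account: going from the gas phase to the SMD (solvation model based on density) continuum model of acetonitrile at B3LYP-D3(BJ)/def2-SVP, in electronic energy, raises the barrier, counted from the separated molecules, by 2.0 kcal/mol.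

What remains is where the step leads. The step has a reaction energy in electronic energy between the minima at the two ends of the path at ωB97M-V/def2-TZVP//B3LYP-D3(BJ)/def2-SVP in the gas phase that comes to -84.3 kcal/mol. The path also shows a reaction energy in electronic energy between the minima at the two ends of the path at B3LYP-D3(BJ)/def2-SVP in the gas phase that comes to -76.8 kcal/mol. The two sides have a reaction energy in electronic energy between the separate, relaxed molecules of the two sides at ωB97M-V/def2-TZVP//B3LYP-D3(BJ)/def2-SVP in the gas phase that comes to -90.5 kcal/mol. The blind forecast of -65.0 kcal/mol for the reaction energy in electronic energy between the separate, relaxed molecules of the two sides at ωB97M-V/def2-TZVP//B3LYP-D3(BJ)/def2-SVP in the gas phase was 25.5 kcal/mol too high.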